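The question asks, for the reaction `C=[CH:7]C.C=[CH:6][NH:3]O>>C=[C:7](C)[NH:3]O.C=[CH2:6]`, which bonds change, how high the barrier stands and in what sequence the bonds move.

C7 carries a methyl group and H7, and a double bond joins it to a methylene end. C6 carries one hydrogen and N3, and it too has a double bond to a methylene end. N3 carries one hydrogen and a hydroxyl group. H7-C6 forms, C7-N3 forms, C7-H7 breaks and N3-C6 breaks. Each of C7 and C6 keeps its double bond in the products as drawn, and the reacting atoms form a ring of four atoms at the transition state.

From these structures one would expect a costly exchange. The forecaster reasoned that C7 and C6 would offer no low-lying vacant orbital to an incoming atom, since both would stay trigonal. The forecaster argued that the lone pair of the hydroxylamino group would strengthen the N3-C6 bond and make it reluctant to break. The forecaster judged that the methyl group on C7 could give only mild stabilization, which should leave the cost of the four-centre geometry in place. The forecaster reasoned that the swap on one carbon would balance the reverse swap on the other, so the transition state should sit near the middle of the path. The forecaster thought that hydrogen would bridge easily over a short distance. It expected H7-C6 to form first and N3-C6 to lengthen only afterward. That lag should give a path in two stages through one barrier.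

Two conventions apply from here on. Barriers are counted from the complex of the two partners; unless something else is named they are given in electronic energy, in the gas phase, at B3LYP-D3(BJ)/def2-SVP. Further, bond orders are Wiberg bond orders in the IAO basis.

Where does the transition state lie? The transition state lies at 44% of the stretch of the path in which the bonds change. Around the ring of C7, N3, C6 and H7, 44% into the stretch of the path in which the bonds change, the electronic energy at B3LYP-D3(BJ)/def2-SVP in the gas phase stands at 83.5 kcal/mol above the complex of the two partners; H7-C6 is 1.74 Å long (bond order 0.26), C7-N3 is 1.50 Å long (0.87), C7-H7 is 1.57 Å long (0.36), N3-C6 is 1.47 Å long (0.93).

How high is the barrier? The calculation gives an 89.2 kcal/mol barrier in electronic energy above the complex of the two partners at ωB97M-V/def2-TZVP//B3LYP-D3(BJ)/def2-SVP in the gas phase and an 83.5 kcal/mol barrier in electronic energy above the complex of the two partners at B3LYP-D3(BJ)/def2-SVP in the gas phase. The blind forecast of 68.0 kcal/mol for the barrier in electronic energy above the complex of the two partners at B3LYP-D3(BJ)/def2-SVP in the gas phase was 15.5 kcal/mol too low. Regarding position on the path, the blind forecast that the transition state would be central holds: judged by how far the bond changes have come at the transition state, 47% on average (under 40% early, over 60% late), the transition state is central; the per cent of the stretch says where it lies on the way, which is another measure.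

Do the four bonds change together or one after the other? C7-N3 is half changed at 22% of the stretch of the path in which the bonds change, and C7-H7 is half changed at 42% of that stretch. For the other two bonds, H7-C6 is half changed at 50% of that stretch, and N3-C6 is half changed at 80% of that stretch. Concerning the sequence, the blind forecast that H7-C6 would change before N3-C6 along the path holds: along the path H7-C6 changes before N3-C6. The forecast that the path would run in two stages holds: the path runs in two stages through a single transition state, with no minimum between them.

Turn then to N3-C6: 100% into the stretch of the path in which the bonds change, the electronic energy at B3LYP-D3(BJ)/def2-SVP in the gas phase stands at 21.0 kcal/mol above the complex of the two partners; H7-C6 is 1.09 Å long (bond order 0.95), C7-N3 is 1.39 Å long (1.07), C7-H7 is 2.78 Å long (0.00), N3-C6 is 2.05 Å long (0.22). The point at 100% of that stretch is not the path's end: its energy stands 24.4 kcal/mol above the minimum at the product end of the path. The calculation gives a -3.4 kcal/mol reaction energy in electronic energy between the minima at the two ends of the path at B3LYP-D3(BJ)/def2-SVP in the gas phase.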